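`CCC(=O)c1ccc(-[n:6]2[n:5][n:2][c:8](C)[n:7]2)cc1`

Two bonds have to break on this board, C8-N2 and N6-N5. We write them up at the top and leave them there. Here is the whole step, with the labels on the reacting atoms: `CCC(=O)c1ccc(-[n:6]2[n:5][n:2][c:8](C)[n:7]2)cc1>>CCC(=O)c1ccc([N-:6][N+:7]#[C:8]C)cc1.[N:5]#[N:2]`. As drawn, from left to right, this step is a loss of dinitrogen from a 2,5-disubstituted tetrazole to a nitrile imine.

Let us read the left side slowly. The reactant holds a five-membered ring of four nitrogens and one carbon. Going round it we meet N6, N5, N2, C8, N7 and then N6 again. N6 carries a benzene ring, with a propanoyl group para to it on that ring, and C8 carries a methyl group. Both bonds on our list lie in the ring, one on each side of the pair N5 and N2. Cutting both frees that pair from the ring.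

Now the right side. N5 and N2 stand alone as dinitrogen, drawn with a triple bond. The rest is the chain N6, N7, C8. N6 bears the benzene ring and a negative formal charge, N7 bears a positive formal charge, and C8 and N7 are drawn with a triple bond. N6 and N7 stay bonded to each other, as do N7 and C8. The propanoyl group and the methyl group stand on the right as they stand on the left.

We fix our terms now, and then we walk along the path. The level is B3LYP-D3(BJ)/def2-SVP in the gas phase and the energies are given in electronic energy, unless something else is named; a barrier is counted from the minimum at the reactant end of the path. By bond order is meant the Wiberg bond order in the IAO basis, by charge the IAO charge.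

Our eyes go to C8-N2 and N6-N5 in the ring. 2% into the stretch of the path in which the bonds change, the electronic energy at B3LYP-D3(BJ)/def2-SVP in the gas phase stands at 11.0 kcal/mol above the minimum at the reactant end of the path; C8-N2 is 1.37 Å long (bond order 1.27), N6-N5 is 1.45 Å long (1.14).

With both bonds in view, we come to their timing. Do they change together or one after the other? Along the path N6-N5 changes before C8-N2. N6-N5 is half changed at 31% of the stretch of the path in which the bonds change, and C8-N2 is half changed at 55% of that stretch. The path has a single stage.

Where does the transition state lie? The transition state lies at 60% of the stretch of the path in which the bonds change. How high does the path go? The calculation finds a barrier of 37.7 kcal/mol in electronic energy above the minimum at the reactant end of the path at B3LYP-D3(BJ)/def2-SVP in the gas phase. Right beside it we write a barrier of 45.5 kcal/mol in electronic energy above the minimum at the reactant end of the path at ωB97M-V/def2-TZVP//B3LYP-D3(BJ)/def2-SVP in the gas phase.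

And how far have the two breaking bonds come by the transition state? The two breaking bonds have made 68% of their change in bond order at the transition state, on average: by that measure (under 40% early, over 60% late) it is late; where it lies on the way, in per cent of the stretch, is another measure.

Past the saddle point we look again at C8-N2 and N6-N5. 75% into the stretch of the path in which the bonds change, the electronic energy at B3LYP-D3(BJ)/def2-SVP in the gas phase stands at 33.9 kcal/mol above the minimum at the reactant end of the path; C8-N2 is 2.03 Å long (bond order 0.25), N6-N5 is 2.29 Å long (0.17). The point at 75% of that stretch is not the path's end: its energy stands 17.4 kcal/mol above the minimum at the product end of the path. The step has a reaction energy in electronic energy between the minima at the two ends of the path at B3LYP-D3(BJ)/def2-SVP in the gas phase that comes to 16.5 kcal/mol.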